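Which bonds change in the step `CCC[C@H:3]1[CH2:5][C:9](=O)[O:1]1>>CCC[CH:3]=[O:1].O=[C:9]=[CH2:5]`, and what separates its two sides in energy?

As drawn, from left to right, this step is a [2+2] cycloreversion of a beta-lactone to a ketene and a carbonyl compound.

C5-C3 and O1-C9 are the two bonds that have to be broken, and no bond forms between atoms that were unbonded in the reactant. The reactant `CCC[C@H:3]1[CH2:5][C:9](=O)[O:1]1` is a beta-lactone with a four-membered ring. The product side holds two separate molecules, butanal `CCC[CH:3]=[O:1]` and ketene `[CH2:5]=[C:9]=O`. Loss of O1-C9 opens the ester group, in which O1 is the ring oxygen and C9 is the carbon that carries the carbonyl oxygen. Loss of C5-C3 parts the carbon skeleton between the ring methylene C5 and the ring carbon C3. C3 and O1 end up in butanal, where C3-O1 rises to a double bond. C5 and C9 end up in ketene, where C5-C9 rises to a double bond. C3 carries the propyl chain and one hydrogen and is the stereocentre of the reactant as drawn; in butanal it is the aldehyde carbon, and the stereocentre is gone. C5 becomes the methylene end of ketene.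

A reaction energy here is the product side's energy less the reactant side's, taken between the separate, relaxed molecules of the two sides; the class is one in which one molecule becomes two; the geometries, the harmonic frequencies and the energies all come from one level, B3LYP-D3(BJ)/def2-SVP in the gas phase. The electronic reaction energy of this step, 30.9 kcal/mol, becomes 25.0 kcal/mol with zero-point energy: the correction amounts to -5.9 kcal/mol. Splitting one molecule into two turns some vibrations into free motion; each vibration holds zero-point energy even at absolute zero, and the product side carries less of that energy. Class aside, over 8,144 computed steps in which one molecule becomes two, none larger than 24 non-hydrogen atoms, the correction has a median of -3.8 kcal/mol, and four in five lie between -5.0 kcal/mol and -2.4 kcal/mol; where no class is known, take 3.8 kcal/mol off the electronic reaction energy and keep a margin of 1.4 kcal/mol. For the 167 steps counted in this class alone the correction has a median of -5.1 kcal/mol and spans -5.8 kcal/mol to -4.6 kcal/mol in four cases of five; this step's own correction lies under that range. The class's rule gives a further step's reaction energy with zero-point energy as its electronic reaction energy less 5.1 kcal/mol, give or take 0.7 kcal/mol, as far as that range reaches from the median; a margin here is on the correction alone, not on the reaction energy's own accuracy. For this step the count of molecules alone leads to 27.1 kcal/mol, the calculation to 25.0 kcal/mol: a gap of 2.1 kcal/mol, outside the count's margin of 1.4 kcal/mol. The class's rule yields 30.9 kcal/mol less 5.1 kcal/mol, that is 25.8 kcal/mol, and leaves 0.8 kcal/mol to the computed 25.0 kcal/mol: outside the class's margin of 0.7 kcal/mol; of the two the class's rule lands nearer.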